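`C[c:1]1nc[cH:5][n:9][n:6]1.Br[C:2]#[CH:3]`

A methyl group sits on C1 of the six-membered ring `C[c:1]1nc[cH:5][n:9][n:6]1`, and C5 carries a hydrogen; on the partner `Br[C:2]#[CH:3]`, bromine sits on C2 and a hydrogen on C3. The step as drawn is `C[c:1]1nc[cH:5][n:9][n:6]1.Br[C:2]#[CH:3]>>C[c:1]1nc[cH:5][cH:3][c:2]1Br.[N:9]#[N:6]`. The step drawn here, read from left to right, is a Diels-Alder reaction of a triazine or pyridazine with an alkyne in which dinitrogen leaves in the same kinetic step. From the saddle point the path followed at this level leads down to the aromatic ring and dinitrogen and passes the bicyclic adduct's geometry without stopping at a minimum. In the ring of `C[c:1]1nc[cH:5][n:9][n:6]1`, C1 and C5 stand opposite each other, with N6 and N9 between them on one side and a ring nitrogen and a ring carbon bearing hydrogen on the other. C1 also has that second ring nitrogen as a neighbour. Two carbon-carbon bonds form, C1-C2 and C5-C3. Two bonds break, C1-N6 and N9-C5, and N6 and N9 leave as `N#N`. C2 and C3, joined by a triple bond in `[CH:3]#[C:2]Br`, become neighbours in the new ring. That ring, in `C[c:1]1nc[cH:5][cH:3][c:2]1Br`, has one nitrogen and five carbons, with the bromine on C2 right next to the methyl group on C1, and hydrogens on C3 and C5. Gas phase, electronic energies, barriers from the separated molecules; the geometries come from B3LYP-D3(BJ)/def2-SVP. -0.2 kcal/mol: by so much this step's barrier moves from M06-2X/def2-TZVP, 25.3 kcal/mol, to ωB97M-V/def2-TZVP, 25.1 kcal/mol. Eight of ten of the 296 steps of its class computed alike show a move between -1.0 kcal/mol and -0.1 kcal/mol, with a median of -0.5 kcal/mol: this step lies inside that span. In the median the class hardly moves, by -0.5 kcal/mol: what matters is the allowance; on a next step computed alike the M06-2X/def2-TZVP barrier and the class's median together estimate the barrier that ωB97M-V/def2-TZVP would give, allowance 0.5 kcal/mol: eight of ten or more of the steps counted came within the allowance. This step itself: 25.3 kcal/mol at M06-2X/def2-TZVP against 25.1 kcal/mol at ωB97M-V/def2-TZVP, 0.2 kcal/mol apart; with the median added 24.8 kcal/mol, 0.3 kcal/mol apart: within the allowance; here the barrier at M06-2X/def2-TZVP taken as it is lies nearer than the sum. This step is one of the 296 steps counted.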